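`C[C:5](C)=[N+:7](C#N)[O-:8]`

The atoms that take part are three, C5, N7 and O8, and at the transition state they form a ring of three atoms. In the reactant `C[C:5](C)=[N+:7](C#N)[O-:8]` the carbon C5 carries two methyl groups and is drawn with a double bond to N7. The nitrogen bears a formal positive charge, a cyano group and the oxygen O8, which is drawn with a formal negative charge. C5 and O8 are both attached to N7 and have no bond to each other. In the product `C[C:5]1(C)[O:8][N:7]1C#N` that gap is closed: C5-O8 forms, and the formal charges are gone. The drawn structures show further that C5-N7 drops to a single bond. The methyl groups and the cyano group stay where they were. The whole step reads `C[C:5](C)=[N+:7](C#N)[O-:8]>>C[C:5]1(C)[O:8][N:7]1C#N`.

Several things remain open once the structures have been read. Where on the path does the transition state lie? How high is the barrier? Does the ring closure run in one stage or in several? And how far has the carbon-oxygen contact come at given points beyond the summit?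

A word on conventions is needed for any statement on bonding: the bond orders are of Wiberg's kind, in the IAO basis and the charges are IAO charges. As for the energies, what follows is electronic energy at B3LYP-D3(BJ)/def2-SVP in the gas phase wherever nothing else is named, with each barrier counted from the minimum at the reactant end of the path.

On the location of the summit, the transition state lies at 7% of the stretch of the path in which the bonds change. In terms of bonding, judged by how far the bond changes have come, the transition state is early. The calculation assigns to this closure a barrier in electronic energy above the minimum at the reactant end of the path at B3LYP-D3(BJ)/def2-SVP in the gas phase that comes to 41.3 kcal/mol. A single-point evaluation on the same geometries yields a barrier in electronic energy above the minimum at the reactant end of the path at ωB97M-V/def2-TZVP//B3LYP-D3(BJ)/def2-SVP in the gas phase that comes to 39.1 kcal/mol. Regarding the course of events, along the path the bonds change in one stage.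

What remains is to follow the one new bond toward the product end. The quantity to watch is the separation of C5 and O8, with the bond order that goes with it. For the progress of this bond, C5-O8 reaches half of its change at 36% of the stretch of the path in which the bonds change. A point on the product side of the summit gives the state of the contact there: at 28% of the stretch of the path in which the bonds change the electronic energy at B3LYP-D3(BJ)/def2-SVP in the gas phase is 38.3 kcal/mol above the minimum at the reactant end of the path, with C5-O8 at 1.92 Å (bond order 0.58).

The next thing to look at is the same pair of atoms deeper into the stretch, where the three-membered ring of the product is taking its drawn form. The energy at that point is again counted from the reactant end, and the length and bond order refer to the same bond. In the computed path, at 77% of that stretch the energy is 18.2 kcal/mol, with C5-O8 at 1.62 Å (bond order 0.82).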